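`C[Si](C)(C)C[C:4](=[CH2:9])[CH2:7][O:5][S@:2](C)=O`

Start with the ring of five reacting atoms at the saddle point, S2, O5, C7, C4 and C9, and keep it in view as you read the reaction as drawn: `C[Si](C)(C)C[C:4](=[CH2:9])[CH2:7][O:5][S@:2](C)=O>>C[Si](C)(C)C[C:4]([CH2:9][S@@:2](C)(=O)=[O:5])=[CH2:7]`. As drawn, from left to right, this step is a [2,3] rearrangement of an allyl sulfinate to an allyl sulfone. What do you have on the left? S2 carries a methyl group, a doubly bonded oxygen and O5, and O5 is tied to the methylene carbon C7. C7 is bonded to C4. C4 carries a trimethylsilylmethyl group and a double bond to the terminal methylene carbon C9. Which bonds change? C7-O5 breaks, and C9-S2 forms, which joins the methylene end of the double bond to sulfur. What happens to that double bond? C9-C4 drops to a single bond, and C4-C7 rises to a double bond. And O5? O5-S2 rises to a double bond. On the right you have S2 bearing C9, its methyl group and two doubly bonded oxygens, while C7 is now the methylene end of the alkene. Both barriers count from the reactant at its lowest located minimum, at B3LYP-D3(BJ)/def2-SVP in the gas phase, with geometries and harmonic frequencies of that level; in this class one molecule passes through the saddle point. No vibration is ever at rest; what all of them keep at absolute zero is the zero-point energy, and its change enters the barrier. This step's barrier is 35.7 kcal/mol in electronic energy and 34.7 kcal/mol with zero-point energy: a correction of -1.0 kcal/mol. The class is counted over 48 steps: their median correction is -1.1 kcal/mol, and four in five of them fall between -1.4 kcal/mol and -0.9 kcal/mol; the step told here lies inside that range. On a further step of the class take 1.1 kcal/mol off the electronic barrier and keep a margin of 0.3 kcal/mol: that held in at least four of five counted steps. Applied here the rule yields 34.6 kcal/mol, the calculation 34.7 kcal/mol; that leaves 0.1 kcal/mol, which is inside the margin.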